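Can you walk me through this step, atom by atom, from the drawing alone?

Gladly; begin with the groups that sit on the reacting atoms, in the reaction as drawn: `C[CH2:5][OH:1].C/[CH:4]=[N:7]/c1ccc(F)cc1>>C[CH:5]=[O:1].C[CH2:4][NH:7]c1ccc(F)cc1`. The step drawn here, read from left to right, is an uncatalysed transfer of two hydrogens from an alcohol to an imine.

On the left stands ethanol: C5 bears a methyl group, O1, H5 and one further hydrogen, and O1 bears H1. Beside it stands an imine: C4 bears a methyl group and one hydrogen, and N7 bears a benzene ring with fluorine para to N7. On the right stand two different molecules. One is acetaldehyde, whose carbonyl carbon C5 carries a methyl group and one hydrogen. The other is an amine, in which N7 bears the fluorinated ring and an ethyl group, with C4 as that group's methylene carbon. Two bonds are new on the product side, H5-C4 and H1-N7, and two are gone, H5-C5 and O1-H1. C5-O1 rises to a double bond. C4-N7 drops to a single bond.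

Each reaction energy is taken between the separate, relaxed molecules of the two sides; the energies are electronic, in the gas phase; only the level of the energy changes: the geometries are those of B3LYP-D3(BJ)/def2-SVP. At B3LYP-D3(BJ)/def2-SVP this step's reaction energy is -8.6 kcal/mol; at B3LYP-D3(BJ)/def2-TZVP it is -6.4 kcal/mol, a shift of +2.2 kcal/mol. In this class, with 168 steps counted, shifts run from +1.2 kcal/mol to +3.2 kcal/mol in eight cases of ten, with a median of +2.1 kcal/mol; this step, one of those counted, lies inside that span. As to a further step of the class, add 2.1 kcal/mol to the value at B3LYP-D3(BJ)/def2-SVP, and the result estimates its reaction energy at B3LYP-D3(BJ)/def2-TZVP; the margin is 1.1 kcal/mol, that span's farthest reach from its median; the margin tells how well the one level can stand in for the other in this class, not how accurate either is. Worked on this step, -8.6 kcal/mol plus 2.1 kcal/mol makes -6.5 kcal/mol; the calculation at B3LYP-D3(BJ)/def2-TZVP has -6.4 kcal/mol, a gap of 0.1 kcal/mol, inside the margin.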